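What does the drawing settle before anyone computes anything? The step is drawn as `[Cl:6][C:1][Cl:5].FC[C:4]#[CH:7]>>FC[C:4]1=[CH:7][C@:1]1([Cl:6])[Cl:5]`. On the left, C1 carries the two chlorine atoms, Cl5 and Cl6, and nothing else. In the other molecule the triple bond runs between C4 and C7. C7 is the terminal carbon and bears a hydrogen. C4 bears the fluoromethyl group, so the fluorine stands one carbon away from the reacting atom.

The step drawn here, read from left to right, is an addition of a singlet carbene to an alkyne (a cyclopropene forms).

Which bonds have to change? Two bonds form, C1-C7 and C1-C4. C7-C4 is triple on the left and double on the right. The molecule on the right holds a three-membered ring. C1 still carries both chlorine atoms there.

That much is drawing. Four questions lie beyond it: how high is the barrier, which new bond moves sooner, where on the path does the transition state lie, and how many stages does the path have? What could be argued from the structures alone?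

The forecaster reasoned that the triple bond would hold its pi electrons tightly and be a poor partner for the carbene. The forecaster assumed that the fluoromethyl group would pull density out of the triple bond and raise the barrier somewhat. The forecaster judged the carbene very electrophilic, and it expected a barrier clearly above that of an alkene addition.

On the sequence, the electrophilic carbene should lean toward one end of the triple bond. C7 would be the less hindered end, in the forecaster's view. The forecaster reasoned that positive character would sit better on C4, the more substituted carbon. The forecaster concluded that C1 should bond to C7 sooner, with C1-C4 lagging.

The forecaster expected an early transition state because it judged the carbene highly reactive and the step strongly exothermic. Such a transition state should show long forming bonds. The forecaster argued that both new bonds would form in one event with no intermediate, and it expected a path with a single stage.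

Now to the path itself. Energies need a common zero before they can be set side by side, and a bond order needs a definition. Barriers are counted from the complex of the two partners; unless something else is named they are given in electronic energy, in the gas phase, at B3LYP-D3(BJ)/def2-SVP. By bond order is meant the Wiberg bond order in the IAO basis, by charge the IAO charge.

The atoms to watch are C1, C4 and C7. How far apart do they stand near the beginning of the stretch, and what does the energy read there? 2% into the stretch of the path in which the bonds change, the electronic energy at B3LYP-D3(BJ)/def2-SVP in the gas phase stands at 1.1 kcal/mol above the complex of the two partners; C1-C7 is 2.95 Å long (bond order 0.08), C1-C4 is 2.55 Å long (0.08).

The next place to look is the top of the climb. Where on the path does it lie? The transition state comes at 29% of the stretch of the path in which the bonds change. What do the two forming bonds look like at that top? 29% into the stretch of the path in which the bonds change, the electronic energy at B3LYP-D3(BJ)/def2-SVP in the gas phase stands at 2.9 kcal/mol above the complex of the two partners; C1-C7 is 2.66 Å long (bond order 0.26), C1-C4 is 2.12 Å long (0.30). At 29% of that stretch the path is not yet at its end: the energy there lies 70.2 kcal/mol above the minimum at the product end of the path. The step has a reaction energy in electronic energy between the minima at the two ends of the path at B3LYP-D3(BJ)/def2-SVP in the gas phase that comes to -67.3 kcal/mol.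

How high is the climb when it is stated as a barrier, and does it depend on the method? The calculation gives a 2.9 kcal/mol barrier in electronic energy above the complex of the two partners at B3LYP-D3(BJ)/def2-SVP in the gas phase. Beside it stands a 6.8 kcal/mol barrier in electronic energy above the complex of the two partners at ωB97M-V/def2-TZVP//B3LYP-D3(BJ)/def2-SVP in the gas phase. On the height of the barrier, the blind forecast of 10.0 kcal/mol for the barrier in electronic energy above the complex of the two partners at B3LYP-D3(BJ)/def2-SVP in the gas phase lies 7.1 kcal/mol over the calculated value.

How far have the bonds come at the transition state? The blind forecast that the transition state would be early holds: judged by how far the bond changes have come, the transition state is early.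

Do the two new bonds change together, or one after the other? C1-C7 reaches half of its change at 48% of the stretch of the path in which the bonds change, and C1-C4 reaches half of its change at 41% of that stretch. The blind forecast that C1-C7 would change before C1-C4 along the path has the numbers leaning against it: they put C1-C4 ahead, though not by enough on every measure for a firm call.

And how many stages does the path have? The forecast that the path would run in one stage holds: the path has a single stage.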